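`Cc1ccccc1-n1nnnc1CC[C:4](c1ccccc1)=[O:5].[FeH2:7]<-1<-2(<-[C-]#[O+])<-[NH:6](CC[P:1]2(C)C)CC[P]1(C)C`

A: Begin with the groups beside the iron atom, Fe7, in this step: `Cc1ccccc1-n1nnnc1CC[C:4](c1ccccc1)=[O:5].[FeH2:7]<-1<-2(<-[C-]#[O+])<-[NH:6](CC[P:1]2(C)C)CC[P]1(C)C>>Cc1ccccc1-n1nnnc1CC[C@@H:4](c1ccccc1)[O-:5].[FeH+:7]<-1<-2(<-[P:1](C)(C)CC[NH:6]1CC[P]2(C)C)<-[C-]#[O+]`

B: At the start Fe7 bears carbon monoxide and an amine pincer with two dimethylphosphino arms. Two hydrogens, H7a and H7b, also sit on Fe7, and N6 carries H6.

A: The step is the shift of a hydride from a pincer complex of iron to a carbonyl group, as far as the ion pair.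

B: The partner is a ketone. C4 is bonded to O5 and to a phenyl ring, and a two-carbon chain links C4 to a tetrazole ring that carries a methylphenyl group.

A: Energies and structures rest on OrbMol v2, a neural network potential.

B: Which atoms move?

A: As drawn, C4-H7a forms, and Fe7-H7a breaks. After the step the drawing gives C4 bonds to O5, H7a, the phenyl ring and the chain, with a negative charge on O5 and a positive charge on Fe7.

B: Do the ketone and the iron complex begin apart?

A: The two molecules make up one complex at the start.

B: Which spin state applies?

A: All three points were computed with paired spins, as a singlet.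

B: Does H6 leave N6 along the way?

A: H6 stays on N6, and at the end it holds O5 in an ion pair, and its own move was not followed.

B: How far along is H7a in the transition state?

A: C4-H7a is 1.66 Å at the saddle point, and Fe7-H7a is 1.65 Å in the transition structure.

B: And the atoms around O5?

A: O5···H6 is 1.78 Å in the transition structure, and at the transition state O5-C4 is 1.25 Å. At the saddle point N6-H6 is 1.03 Å.

B: Where do the atoms on the iron stand?

A: Fe7-H7b stands at 1.54 Å at the saddle, and Fe7-N6 is 2.07 Å in the transition structure. At the transition state Fe7-P1 stands at 2.20 Å.

B: Does H7a part from the iron entirely after the step?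

A: At the end H7a still bridges to Fe7, although the drawing gives no bond.

B: What are the bond lengths before and after the step?

A: No bond lengths are given for the start and the end, as too few were checked.

B: And what are the energies?

A: OrbMol v2 was fitted to ωB97M-V/def2-TZVPD; a small network trained at this level on like steps corrected its electronic energies.

B: Zero-point energy is not part of the electronic energies, and a hydrogen moves in this step.

A: Barriers are counted from the starting form, in gas-phase electronic energy.

B: That gives the step a barrier that comes to 4.6 kcal/mol.

A: The start is one located arrangement of the partners, in one conformer, which need not be the lowest.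

B: The end lies at -0.6 kcal/mol against the start, which counts as level.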